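`CC[C:4]1=[CH:5][CH:3]=[CH:9]C1.COC(=O)C[CH:2]=[O:8]`

We have two molecules on the board. In the five-membered ring an ethyl group sits on C4, at one end of the diene. C9, at the other end, carries only hydrogen, and a ring methylene links it back to C4. In the aldehyde, C2 is double-bonded to O8 and carries a hydrogen, and its neighbouring methylene leads to the ester group. Here is the whole step: `CC[C:4]1=[CH:5][CH:3]=[CH:9]C1.COC(=O)C[CH:2]=[O:8]>>CC[C@@:4]12C[C@@H:9]([CH:3]=[CH:5]1)[C@@H:2](CC(=O)OC)[O:8]2`. Two bonds form, C9-C2 and C4-O8. C2-O8 drops to a single bond, C9-C3 and C5-C4 drop to single bonds, and C3-C5 rises to a double bond.

As drawn, from left to right, this step is a hetero-Diels-Alder reaction of a diene with a heterodienophile.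

What height should we write down for the barrier? The forecaster reasoned that an uncatalysed aldehyde would be a poor partner because its carbon-oxygen pi bond would be strong and its orbital match with the diene mediocre. The forecaster thought the ring diene would be very willing because its termini would already be held close. The forecaster judged the barrier by weighing these two against each other.

Before any figure, a word on the count: unless something else is named, barriers are counted from the separated molecules and given in electronic energy, in the gas phase, at ωB97M-V/def2-TZVP//B3LYP-D3(BJ)/def2-SVP. For the endo transition state, with the reacting atoms in a ring of six atoms, the calculation finds a barrier that comes to 14.5 kcal/mol above the separated molecules, in electronic energy at ωB97M-V/def2-TZVP//B3LYP-D3(BJ)/def2-SVP in the gas phase. The blind forecast of 27.0 kcal/mol for the barrier in electronic energy above the separated molecules at ωB97M-V/def2-TZVP//B3LYP-D3(BJ)/def2-SVP in the gas phase came out 12.5 kcal/mol too high.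

Now we walk through the kinds of energy. With zero-point energy we reach a barrier that comes to 17.0 kcal/mol above the separated molecules, in electronic energy with zero-point energy at ωB97M-V/def2-TZVP//B3LYP-D3(BJ)/def2-SVP in the gas phase. Enthalpy brings us to a barrier that comes to 16.0 kcal/mol above the separated molecules, in enthalpy at ωB97M-V/def2-TZVP//B3LYP-D3(BJ)/def2-SVP in the gas phase. Turning to free energy, we have a barrier that comes to 30.5 kcal/mol above the separated molecules, in free energy (harmonic, 1 atm) at ωB97M-V/def2-TZVP//B3LYP-D3(BJ)/def2-SVP in the gas phase.

The treatment of low modes after Grimme places each vibration's entropy between that of a harmonic oscillator and that of a free rotor, the softer the vibration the closer to the rotor, while zero-point energy and enthalpy stay harmonic. With that treatment we write a barrier that comes to 31.3 kcal/mol above the separated molecules, in free energy (low modes after Grimme, 1 atm) at ωB97M-V/def2-TZVP//B3LYP-D3(BJ)/def2-SVP in the gas phase. Next we change the standard state, and the harmonic treatment stands at a barrier that comes to 28.6 kcal/mol above the separated molecules, in free energy (harmonic, 1 M) at ωB97M-V/def2-TZVP//B3LYP-D3(BJ)/def2-SVP in the gas phase. The low-mode treatment, on that same standard state, stands at a barrier that comes to 29.4 kcal/mol above the separated molecules, in free energy (low modes after Grimme, 1 M) at ωB97M-V/def2-TZVP//B3LYP-D3(BJ)/def2-SVP in the gas phase.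

Where do we start counting? Moving the zero to the complex, we have a barrier that comes to 21.2 kcal/mol above the complex of the two partners, in electronic energy at ωB97M-V/def2-TZVP//B3LYP-D3(BJ)/def2-SVP in the gas phase. The same zero in free energy yields a barrier that comes to 25.0 kcal/mol above the complex of the two partners, in free energy (harmonic, 1 M) at ωB97M-V/def2-TZVP//B3LYP-D3(BJ)/def2-SVP in the gas phase. Counted from the complex of the two partners the barrier in electronic energy at B3LYP-D3(BJ)/def2-SVP in the gas phase is 9.1 kcal/mol higher than counted from the separated molecules. One caution: in a basis of this size each partner borrows the other's basis functions once the two are close, which lowers the complex and the transition state by a few kcal/mol against the separated molecules (basis-set superposition).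

Where does the step lead? The forecaster reasoned that two pi bonds would give way to two sigma bonds, one of them a carbon-oxygen bond. The forecaster judged that the bicyclic frame and the strong carbonyl pi bond given up would leave the step moderately downhill.

The two sides differ by a reaction energy that comes to -16.5 kcal/mol between the separate, relaxed molecules of the two sides, in electronic energy at ωB97M-V/def2-TZVP//B3LYP-D3(BJ)/def2-SVP in the gas phase. The blind forecast of -18.0 kcal/mol for the reaction energy in electronic energy between the separate, relaxed molecules of the two sides at ωB97M-V/def2-TZVP//B3LYP-D3(BJ)/def2-SVP in the gas phase came out 1.5 kcal/mol too low, which counts as a hit. The path itself spans a reaction energy that comes to -9.1 kcal/mol between the minima at the two ends of the path, in electronic energy at ωB97M-V/def2-TZVP//B3LYP-D3(BJ)/def2-SVP in the gas phase. The geometry level shows a reaction energy that comes to -4.0 kcal/mol between the minima at the two ends of the path, in electronic energy at B3LYP-D3(BJ)/def2-SVP in the gas phase.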